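Notes to self, structures only for now. Groups at the reacting atoms, reading `CC(C)/[CH:7]=[S+:5]/[O-:1]` from the left: C7 bears an isopropyl group and one hydrogen and is double-bonded to S5. S5 is drawn with a formal positive charge and is bonded on to O1, which is drawn with a formal negative charge. That gives a chain of three atoms, C7, S5, O1, with the isopropyl group as its one carbon substituent. Now `C[C:8](c1ncco1)=[CH2:4]`: C8 is the substituted end of the carbon-carbon double bond, with a methyl group and an oxazolyl ring on it. That ring is joined to C8 through its carbon between the ring nitrogen and the ring oxygen. C4 is the methylene end, with two hydrogens and no other group. The product as drawn is `CC(C)[C@@H:7]1[S:5][O:1][CH2:4][C@:8]1(C)c1ncco1`.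

As drawn, from left to right, this step is a 1,3-dipolar cycloaddition of a sulfine (a thiocarbonyl oxide) to an alkene.

Now the bonds, atom by atom. Two bonds form: C7-C8 and O1-C4. The carbon end of the chain goes to the substituted alkene carbon, and the oxygen end goes to the methylene end. C7-S5 drops to a single bond. C8-C4 drops to a single bond. S5-O1 is a single bond in both drawings. The formal charges on S5 and O1 are gone in the product drawing.

Walking round the product: C7, S5, O1, C4, C8 and back to C7 make a five-membered ring of one sulfur, one oxygen and three carbons. C7 now has S5, C8, the isopropyl group and its hydrogen as neighbours. C8 has four carbon neighbours: C7, C4, the methyl carbon and the oxazolyl ring carbon. C4 has O1, C8 and its two hydrogens. The new C7-C8 bond therefore joins the carbon bearing the isopropyl group to the carbon bearing the methyl group and the oxazolyl ring, and both C7 and C8 are drawn as stereocentres. The oxazolyl ring is drawn unchanged on both sides. At the saddle point the reacting atoms C7, S5, O1, C4 and C8 form a ring of five atoms, and the shape is exo. Endo and exo go by the alkene's methyl group here, and not by its aryl group.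

A bond's progress is the share made of its change in Wiberg bond order from end to end of the path; the energies, electronic, in the gas phase, at B3LYP-D3(BJ)/def2-SVP, count from the complex of the two partners. The barrier comes to 15.6 kcal/mol, the reaction energy to -25.8 kcal/mol. The saddle point in numbers: C7-C8 2.38 Å (bond order 0.30) and O1-C4 1.93 Å (bond order 0.46). There the two forming bonds have come 39% of their way on the mean; in its class, 299 steps computed alike, the median is 37% and eight of ten lie between 33% and 39%: this step lies at the upper edge of that span. Up to a reaction energy of -30.6 kcal/mol, their median, these steps make up the more downhill half, with saddle points at a median of 36%; the other half at 38%: in this class the bonds have come less far at the saddle points of the more downhill steps; this step is of the less downhill half. Beside two other classes computed alike, from the most downhill on, each with its median reaction energy and the median of how far the bonds have come at its saddle points: 1,461 steps of the kind a 1,3-dipolar cycloaddition of a nitrile oxide to an alkene: -34.6 kcal/mol, 26%; this step's own class, 299 steps: -30.6 kcal/mol, 37%; 508 steps of the kind a [1,5]-sigmatropic hydrogen shift: -3.4 kcal/mol, 49%. Oxidised sulfur needs a larger basis than def2-SVP. With the geometries unchanged, a better level, ωB97M-V/def2-TZVP, gives this step a barrier of 24.4 kcal/mol and a reaction energy of -22.1 kcal/mol. At ωB97M-V/def2-TZVP the median reaction energy for this step's class would be about -27 kcal/mol in place of -30.6 kcal/mol. At ωB97M-V/def2-TZVP the median reaction energy for the 1,3-dipolar cycloaddition of a nitrile oxide to an alkene would be about -45 kcal/mol in place of -34.6 kcal/mol.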